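In `CS[B:8](SC)[CH2:2][C:6](C)=[O:1]>>CS[B:8](SC)[O:1][C:6](C)=[CH2:2]`, the bond to be made is B8-O1 and the bond to be broken is B8-C2. As drawn, from left to right, this step is a 1,3-shift of boron from carbon to oxygen in an alpha-boryl ketone. On the left, boron is bound to C2, the methylene carbon beside the carbonyl carbon C6; on the right, boron is bound to O1, and C2 is the methylene end of a carbon-carbon double bond. In the same step C2-C6 rises to a double bond and C6-O1 drops to a single bond. Boron keeps both of its sulfur substituents, and the methyl group stays on C6.

The structures of the saddle point and of the minima on both sides were optimised at B3LYP-D3(BJ)/def2-SVP in gas phase, and every other level taken up here is a single point on those geometries. How high is the barrier of this step at the geometry's own level? How far does the number differ at the other levels, taken one basis set and one functional after another, and what does each level give for the reaction energy?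

Unless something else is named, an energy here is an electronic energy at B3LYP-D3(BJ)/def2-SVP in the gas phase, and a barrier is counted from the reactant at its lowest located minimum. The calculation arrives at a 27.7 kcal/mol barrier in electronic energy above the reactant at its lowest located minimum at B3LYP-D3(BJ)/def2-SVP in the gas phase. For the two sides of the reaction it finds a reaction energy in electronic energy between the separate, relaxed molecules of the two sides at B3LYP-D3(BJ)/def2-SVP in the gas phase that comes to -7.4 kcal/mol.

Next comes the other basis set, with the dispersion term kept. The single points yield a 27.3 kcal/mol barrier in electronic energy above the reactant at its lowest located minimum at B3LYP-D3(BJ)/6-31G(d)//B3LYP-D3(BJ)/def2-SVP in the gas phase. Beside that barrier stands a reaction energy in electronic energy between the separate, relaxed molecules of the two sides at B3LYP-D3(BJ)/6-31G(d)//B3LYP-D3(BJ)/def2-SVP in the gas phase that comes to -7.3 kcal/mol. In electronic energy in the gas phase, the change from B3LYP-D3(BJ)/def2-SVP to B3LYP-D3(BJ)/6-31G(d)//B3LYP-D3(BJ)/def2-SVP moves the barrier, counted from the reactant at its lowest located minimum, by 0.4 kcal/mol, which counts as about the same.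

Two levels lack the dispersion term. With the basis set of the geometry, the computed figure is a 27.0 kcal/mol barrier in electronic energy above the reactant at its lowest located minimum at B3LYP/def2-SVP//B3LYP-D3(BJ)/def2-SVP in the gas phase. The same single points supply a reaction energy in electronic energy between the separate, relaxed molecules of the two sides at B3LYP/def2-SVP//B3LYP-D3(BJ)/def2-SVP in the gas phase that comes to -8.8 kcal/mol. At B3LYP-D3(BJ)/def2-SVP, in electronic energy, the D3(BJ) dispersion term moves the barrier, counted from the reactant at its lowest located minimum, by 0.7 kcal/mol, which counts as about the same. With the other basis set, the calculation comes to a 26.6 kcal/mol barrier in electronic energy above the reactant at its lowest located minimum at B3LYP/6-31G(d)//B3LYP-D3(BJ)/def2-SVP in the gas phase. Alongside it stands a reaction energy in electronic energy between the separate, relaxed molecules of the two sides at B3LYP/6-31G(d)//B3LYP-D3(BJ)/def2-SVP in the gas phase that comes to -8.7 kcal/mol.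

The last level differs from the geometry's own in both functional and basis set. Here the single points place the step at a 24.3 kcal/mol barrier in electronic energy above the reactant at its lowest located minimum at ωB97M-V/def2-TZVP//B3LYP-D3(BJ)/def2-SVP in the gas phase. For the two sides they supply a reaction energy in electronic energy between the separate, relaxed molecules of the two sides at ωB97M-V/def2-TZVP//B3LYP-D3(BJ)/def2-SVP in the gas phase that comes to -7.9 kcal/mol. In electronic energy in the gas phase, the change from B3LYP-D3(BJ)/def2-SVP to ωB97M-V/def2-TZVP//B3LYP-D3(BJ)/def2-SVP lowers the barrier, counted from the reactant at its lowest located minimum, by 3.4 kcal/mol.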